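Which groups sit on the reacting atoms of `C[C@@:3]1(c2cccnc2)[CH2:8][C:6](=O)[O:2]1`? C3 carries a methyl group and a pyridine ring, bound through a ring carbon two bonds from the ring nitrogen, and a stereo mark is drawn at C3. Its remaining neighbours are O2 and C8. C8 is a methylene carbon between C3 and C6. C6 carries a carbonyl oxygen and is bonded to O2. The lactone ring of the reactant has four members.

What stands on the other side of the arrow? The drawing gives `C[C:3](c1cccnc1)=[CH2:8]` and `O=[C:6]=[O:2]`.

The step drawn here, read from left to right, is a loss of carbon dioxide from a beta-lactone ([2+2] cycloreversion to an alkene).

Which bonds are gone on the product side? Two bonds break: C8-C6 and C3-O2. The ring is open, and the drawing splits into two separate molecules.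

Which bonds take their place? C8-C3 rises to a double bond, and O2-C6 rises to a double bond. Both of these pairs are already joined by a single bond in the reactant.

What is each product, then? In the alkene, C8 is a methylene end, and C3 has three neighbours and no stereo mark. In carbon dioxide, C6 stands between O2 and the carbonyl oxygen of the reactant, with a double bond to each. Neither side carries a formal charge.

One set of geometries, optimised at B3LYP-D3(BJ)/def2-SVP, serves both levels; reaction energies are differences between the separate, relaxed molecules of the two sides; the comparison is of electronic energies in the gas phase.

For this step the calculation gives a reaction energy of -9.5 kcal/mol at M06-2X/def2-TZVP and of -7.3 kcal/mol at ωB97M-V/def2-TZVP; the shift is +2.2 kcal/mol.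

Within the class, over 172 counted steps, the same change of level shifts the reaction energy by +1.9 kcal/mol in the median, by +1.2 kcal/mol to +2.3 kcal/mol in eight of ten; this step is among those counted and lies inside that span.

As to a further step of the class, add 1.9 kcal/mol to the value at M06-2X/def2-TZVP, and the result estimates its reaction energy at ωB97M-V/def2-TZVP, usually to within 0.7 kcal/mol, as far as that span reaches from the median; that margin is on the change of level alone.

On this step: -9.5 kcal/mol plus 1.9 kcal/mol gives -7.6 kcal/mol; the value computed at ωB97M-V/def2-TZVP is -7.3 kcal/mol, a gap of 0.3 kcal/mol, inside the margin.

How often such an estimate holds was counted on some computed cases of the class; for further cases it may hold less often.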